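Look first at the chain of three nitrogens in `CC(=O)[N-:5]/[N+:3](C)=[N:6]/C(F)F`. N5 carries an acetyl group and the formal negative charge, N3 in the middle carries a methyl group and the formal positive charge, and N6 carries a difluoromethyl group. Now look at the partner, `FC(F)(F)[C:9]#[CH:4]`: C9 bears a trifluoromethyl group, and C4 is the terminal carbon with its hydrogen. Here is the whole step: `CC(=O)[N-:5]/[N+:3](C)=[N:6]/C(F)F.FC(F)(F)[C:9]#[CH:4]>>CC(=O)[N:5]1[N:3](C)[N:6](C(F)F)[C:9](C(F)(F)F)=[CH:4]1`. As drawn, from left to right, this step is a 1,3-dipolar cycloaddition of an azimine to an alkyne. Two bonds form, N6-C9 and N5-C4, and the product has a five-membered ring.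

How high is the climb to the saddle point of this step? And when you quote that barrier, which number do you mean? Let us fix our terms: energies are given in electronic energy at ωB97M-V/def2-TZVP//B3LYP-D3(BJ)/def2-SVP in the gas phase, unless something else is named, and a barrier is counted from the separated molecules. On that footing, the calculation gives a barrier of 10.8 kcal/mol in electronic energy above the separated molecules at ωB97M-V/def2-TZVP//B3LYP-D3(BJ)/def2-SVP in the gas phase.

What happens when you leave the bare electronic energy? With the zero-point energy included, you have a barrier of 11.8 kcal/mol in electronic energy with zero-point energy above the separated molecules at ωB97M-V/def2-TZVP//B3LYP-D3(BJ)/def2-SVP in the gas phase. Next in line, the saddle point stands at a barrier of 11.4 kcal/mol in enthalpy above the separated molecules at ωB97M-V/def2-TZVP//B3LYP-D3(BJ)/def2-SVP in the gas phase. Now for the free energy, where you meet a barrier of 24.6 kcal/mol in free energy (harmonic, 1 atm) above the separated molecules at ωB97M-V/def2-TZVP//B3LYP-D3(BJ)/def2-SVP in the gas phase. Treat the low modes in the other way, and you read a barrier of 25.3 kcal/mol in free energy (low modes after Grimme, 1 atm) above the separated molecules at ωB97M-V/def2-TZVP//B3LYP-D3(BJ)/def2-SVP in the gas phase.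

The standard state is the reference for which a free energy is quoted: every species is counted at one agreed pressure or, for dissolved species, at one agreed concentration. Switch to the molar reference, and the harmonic treatment gives a barrier of 22.7 kcal/mol in free energy (harmonic, 1 M) above the separated molecules at ωB97M-V/def2-TZVP//B3LYP-D3(BJ)/def2-SVP in the gas phase. The low-mode treatment on that reference gives a barrier of 23.4 kcal/mol in free energy (low modes after Grimme, 1 M) above the separated molecules at ωB97M-V/def2-TZVP//B3LYP-D3(BJ)/def2-SVP in the gas phase.

Now hold the structures fixed and change the method. On the geometries optimised at B3LYP-D3(BJ)/def2-SVP, the saddle point's and those of the minima on both sides, the barrier in electronic energy above the separated molecules in the gas phase comes to 3.8 kcal/mol at B3LYP-D3(BJ)/def2-SVP, 11.5 kcal/mol at M06-2X/def2-TZVP, 2.9 kcal/mol at PBE0-D3(BJ)/def2-SVP, 6.8 kcal/mol at ωB97X-D/def2-SVP and 10.8 kcal/mol at ωB97M-V/def2-TZVP. How does each compare with the method of the geometries? For the first, in electronic energy in the gas phase, the change from B3LYP-D3(BJ)/def2-SVP to M06-2X/def2-TZVP//B3LYP-D3(BJ)/def2-SVP raises the barrier, counted from the separated molecules, by 7.7 kcal/mol. Next, in electronic energy in the gas phase, the change from B3LYP-D3(BJ)/def2-SVP to PBE0-D3(BJ)/def2-SVP//B3LYP-D3(BJ)/def2-SVP moves the barrier, counted from the separated molecules, by 0.9 kcal/mol, which counts as about the same. And then, in electronic energy in the gas phase, the change from B3LYP-D3(BJ)/def2-SVP to ωB97X-D/def2-SVP//B3LYP-D3(BJ)/def2-SVP raises the barrier, counted from the separated molecules, by 3.0 kcal/mol.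

What about a surrounding medium? You have two solvents here, each with two continuum models, so take them in turn. Going from the gas phase to a conductor-like polarizable continuum model of acetonitrile at B3LYP-D3(BJ)/def2-SVP, in electronic energy, raises the barrier, counted from the separated molecules, by 1.8 kcal/mol. For the same solvent with the other model, going from the gas phase to the SMD (solvation model based on density) continuum model of acetonitrile at B3LYP-D3(BJ)/def2-SVP, in electronic energy, moves the barrier, counted from the separated molecules, by 0.6 kcal/mol, which counts as about the same. Turning to the second solvent, going from the gas phase to a conductor-like polarizable continuum model of toluene at B3LYP-D3(BJ)/def2-SVP, in electronic energy, raises the barrier, counted from the separated molecules, by 1.1 kcal/mol. With its other model, going from the gas phase to the SMD (solvation model based on density) continuum model of toluene at B3LYP-D3(BJ)/def2-SVP, in electronic energy, moves the barrier, counted from the separated molecules, by 0.0 kcal/mol, which counts as about the same.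

And where does the step lead? The step has a reaction energy of -65.1 kcal/mol in electronic energy between the minima at the two ends of the path at B3LYP-D3(BJ)/def2-SVP in the gas phase. It also has a reaction energy of -67.4 kcal/mol in electronic energy between the minima at the two ends of the path at ωB97M-V/def2-TZVP//B3LYP-D3(BJ)/def2-SVP in the gas phase.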